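Notes to self: one diene, one dienophile, two ways of meeting. Start with what is drawn. The diene is `COC/[CH:2]=[CH:7]/[CH:3]=[CH2:4]`, a chain of four carbons, C2, C7, C3 and C4, with double bonds at C7-C2 and C4-C3. The methoxymethyl group stands on C2, C4 is a bare methylene end, and the inner carbons C7 and C3 carry only hydrogen. The dienophile is `O=C1OC(=O)[CH:6]=[CH:9]1`: C6 and C9 share a double bond, and each carries one carbonyl carbon of the five-membered anhydride ring. As drawn those two carbons are equivalent, and only the labels tell them apart.

The ends of the diene meet the ends of the dienophile: the carbon with the methoxymethyl group meets C6, the methylene end meets C9. Two bonds form on either path, C4-C9 and C2-C6. C3-C7 rises to a double bond. C4-C3 drops to a single bond, C7-C2 drops to a single bond, and C9-C6 drops to a single bond. Those are the same bonds on both paths, so the bonds make no fork. The fork lies in the name: the endo path leads to `COC[C@H:2]1[CH:7]=[CH:3][CH2:4][C@H:9]2C(=O)OC(=O)[C@@H:6]12`, the exo path to `COC[C@@H:2]1[CH:7]=[CH:3][CH2:4][C@H:9]2C(=O)OC(=O)[C@@H:6]12`, and these two drawn products differ only in the configuration at C2. On both paths the reacting atoms form a ring of six atoms at the transition state.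

The forecaster reasoned that on the endo path the anhydride carbonyl groups would lie beneath the diene and overlap with the pi density developing at C7 and C3. It reasoned that the rigid ring would keep those carbonyls from rotating away. The forecaster expected those contacts to be absent on the exo path. It judged that the methoxymethyl group on C2 would carry only a small penalty. The forecaster expected that the endo transition state would lie lower, and that the gap would be only partly trimmed by that group.

What follows is electronic energy at ωB97M-V/def2-TZVP on geometries from B3LYP-D3(BJ)/def2-SVP in the gas phase wherever nothing else is named, with each barrier counted from the separated molecules. As to the ordering of the two paths, the blind forecast that the endo path would have the lower barrier holds: the barrier in electronic energy above the separated molecules at ωB97M-V/def2-TZVP//B3LYP-D3(BJ)/def2-SVP in the gas phase on the exo path, 11.4 kcal/mol, is higher than that on the endo path, 9.1 kcal/mol. The blind forecast of 2.0 kcal/mol for the gap by which the endo path would lie below the other, both barriers taken in electronic energy above the separated molecules at ωB97M-V/def2-TZVP//B3LYP-D3(BJ)/def2-SVP in the gas phase, came out 0.3 kcal/mol too small, which counts as a hit.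

Now to the saddle points themselves; bond orders are Wiberg bond orders in the IAO basis, at B3LYP-D3(BJ)/def2-SVP. On the endo path, C4-C9 at the endo transition state, 2.21 Å, is shorter than C2-C6, 2.30 Å. Over on the exo path, C2-C6 at the exo transition state, 2.32 Å, is longer than C4-C9, 2.23 Å, and C4-C9 and C2-C6 are about equally far along at the exo transition state. How do the two structures compare? The two paths are about the same in the C4-C9 distance, the C2-C6 distance, the share of its change in bond order that C4-C9 has made and the share of its change in bond order that C2-C6 has made, all at the transition state. And where along the path do they stand? The transition state is early in both paths.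

Back to the heights, with both structures in view. Setting the two barriers side by side, the barrier in electronic energy above the separated molecules at ωB97M-V/def2-TZVP//B3LYP-D3(BJ)/def2-SVP in the gas phase of the endo path lies 2.3 kcal/mol below that of the exo path. In the calculation, the endo path is favoured over the exo path, of the paths computed. The geometry's own level has its own pair of barriers, and the barrier in electronic energy above the separated molecules at B3LYP-D3(BJ)/def2-SVP in the gas phase on the exo path, 3.7 kcal/mol, is higher than that on the endo path, 1.4 kcal/mol. Last come the products of the two paths, and the reaction energy in electronic energy between the separate, relaxed molecules of the two sides at ωB97M-V/def2-TZVP//B3LYP-D3(BJ)/def2-SVP in the gas phase on the exo path, -47.3 kcal/mol, is higher than that on the endo path, -49.2 kcal/mol.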